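`CC[C:8](C)=[N+:9]=[N-:5].Cl[C:3]#[CH:6]`

Five reacting atoms make up the ring in which the bonds change: C8, N9 and N5 of the diazo compound `CC[C:8](C)=[N+:9]=[N-:5]`, and C3 and C6 of the chloroalkyne `Cl[C:3]#[CH:6]`. Before any energy, draw the two partners and count. C8 carries an ethyl group and a methyl group and is doubly bonded to N9, and N5 stands at the end of the chain. C3 carries the chlorine, C6 carries the hydrogen, and a triple bond joins them. The two ends of the diazo unit, C8 and N5, each have to find a carbon of the alkyne, and there are two ways to pair them.

On one path, C8 bonds to C6 and N5 bonds to C3: `CC[C:8](C)=[N+:9]=[N-:5].Cl[C:3]#[CH:6]>>CC[C@@:8]1(C)[N:9]=[N:5][C:3](Cl)=[CH:6]1`. The chlorine-bearing carbon is then bonded to nitrogen, and this is the substituted carbon at nitrogen path, with `CC[C@:8]1(C)[CH:6]=[C:3](Cl)[N:5]=[N:9]1` as its product. On the other path the pairs swap, and C8-C3 and N5-C6 form: `CC[C:8](C)=[N+:9]=[N-:5].Cl[C:3]#[CH:6]>>CC[C@:8]1(C)[N:9]=[N:5][CH:6]=[C:3]1Cl`. The chlorine-bearing carbon is now bonded to C8, and this is the substituted carbon at carbon path, with `CC[C@]1(C)N=NC=C1Cl` as its product.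

Two bonds form on each path. Whichever pairing is taken, C8-N9 drops to a single bond and C3-C6 drops to a double bond. Nothing leaves: every atom of both partners ends up in the ring product, the chlorine still on C3 and the hydrogen still on C6. The two products are isomers, and only the place of the chlorine tells them apart.

Three things are open. How far apart do the reacting atoms stand at each transition state? What barrier does each path have? And do the two rival products differ in energy?

Start with the pairing that puts the chlorine-bearing carbon on N5. The two new bonds stand at 2.29 Å for C8-C6 and 2.39 Å for N5-C3 at the transition state of the substituted carbon at nitrogen path. Now the swapped pairing, with C3 heading for C8. Here the optimised structure has 2.30 Å for C8-C3 and 2.40 Å for N5-C6 at the transition state of the substituted carbon at carbon path.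

How far have these bonds come? Bond orders are Wiberg bond orders in the IAO basis, at B3LYP-D3(BJ)/def2-SVP. In the calculation, the transition state is early in both paths.

What barrier does each path have? The level is ωB97M-V/def2-TZVP//B3LYP-D3(BJ)/def2-SVP in the gas phase and the energies are given in electronic energy, unless something else is named; a barrier is counted from the separated molecules. For the two rival ring closures, from the substituted carbon at carbon path to the substituted carbon at nitrogen path the barrier in electronic energy above the separated molecules at ωB97M-V/def2-TZVP//B3LYP-D3(BJ)/def2-SVP in the gas phase goes up by 1.5 kcal/mol, from 9.4 kcal/mol to 10.9 kcal/mol. The substituted carbon at carbon path is favoured over the substituted carbon at nitrogen path, of the paths computed.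

Do the new bonds stand at different stages on the two paths? Here the two paths are about the same in the mean share of their change in bond order that the two forming bonds have made and the synchronicity, all at the transition state.

Next, the two products, with the chlorine-bearing carbon bonded to N5 in one and to C8 in the other. How do they compare in energy? The reaction energy in electronic energy between the separate, relaxed molecules of the two sides at ωB97M-V/def2-TZVP//B3LYP-D3(BJ)/def2-SVP in the gas phase on the substituted carbon at nitrogen path, -66.0 kcal/mol, is higher than that on the substituted carbon at carbon path, -67.1 kcal/mol.

One more look at the two barriers, this time on the energy scale of the geometry optimisation itself. The barrier in electronic energy above the separated molecules at B3LYP-D3(BJ)/def2-SVP in the gas phase on the substituted carbon at carbon path, 5.7 kcal/mol, is lower than that on the substituted carbon at nitrogen path, 8.3 kcal/mol.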